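`[CH:5]#[N+:6][NH-:1].C[C:2](C1CC1)=[CH2:4]`

Ring where the bonds change: N1, C2, C4, C5 and N6, five atoms closed up at the saddle point. The whole step is `[CH:5]#[N+:6][NH-:1].C[C:2](C1CC1)=[CH2:4]>>C[C@@:2]1(C2CC2)[NH:1][N:6]=[CH:5][CH2:4]1`. One reactant is `[CH:5]#[N+:6][NH-:1]`, a chain of three heavy atoms with a formal negative charge on N1 and a formal positive charge on N6. The other is the alkene `C[C:2](C1CC1)=[CH2:4]`, where C2 bears a methyl group and a cyclopropyl group and C4 is the methylene end.

Reading the drawings: C5-C4 forms and N1-C2 forms, so two new bonds join the ends of the chain to the two alkene carbons. C4-C2 drops to a single bond. The triple bond between C5 and N6 ends up drawn as a double bond in the product `C[C@@:2]1(C2CC2)[NH:1][N:6]=[CH:5][CH2:4]1`, and both formal charges are gone. N1 keeps its hydrogen and sits next to the carbon that bears the methyl and cyclopropyl groups.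

The saddle point and the minima on both sides were optimised at B3LYP-D3(BJ)/def2-SVP; every other level is a single point on those structures. Questions to myself: how high is the barrier at the geometry's own level, and what does each of the other levels give for it? How far does each shift lie from the home value, and in which direction?

Convention for these notes: energies are given in electronic energy at B3LYP-D3(BJ)/def2-SVP in the gas phase, unless something else is named, and a barrier is counted from the separated molecules.

Barriers, with the two basis sets of the same functional side by side and the other functional afterwards: the barrier in electronic energy above the separated molecules in the gas phase, always with the saddle point and the minima on both sides as optimised at B3LYP-D3(BJ)/def2-SVP, comes to 4.9 kcal/mol at B3LYP-D3(BJ)/def2-SVP, 3.9 kcal/mol at B3LYP-D3(BJ)/6-31G(d) and 6.7 kcal/mol at PBE0-D3(BJ)/def2-TZVP.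

Reaction energies get their own lines. For the geometry's own level I note a reaction energy of -64.2 kcal/mol in electronic energy between the separate, relaxed molecules of the two sides at B3LYP-D3(BJ)/def2-SVP in the gas phase. The second single point yields a reaction energy of -65.6 kcal/mol in electronic energy between the separate, relaxed molecules of the two sides at B3LYP-D3(BJ)/6-31G(d)//B3LYP-D3(BJ)/def2-SVP in the gas phase. The third entry is a reaction energy of -68.1 kcal/mol in electronic energy between the separate, relaxed molecules of the two sides at PBE0-D3(BJ)/def2-TZVP//B3LYP-D3(BJ)/def2-SVP in the gas phase.

Now the shifts, same order of levels. Set against B3LYP-D3(BJ)/def2-SVP, B3LYP-D3(BJ)/6-31G(d)//B3LYP-D3(BJ)/def2-SVP lowers the barrier, counted from the separated molecules, by 1.1 kcal/mol, both in electronic energy in the gas phase. Set against B3LYP-D3(BJ)/def2-SVP, PBE0-D3(BJ)/def2-TZVP//B3LYP-D3(BJ)/def2-SVP raises the barrier, counted from the separated molecules, by 1.7 kcal/mol, both in electronic energy in the gas phase.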